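Start with the two partners as drawn: `C[C:8]([CH:3]=[CH2:9])=[CH2:7].FC[CH:6]=[O:1]>>C[C:8]1=[CH:3][CH2:9][C@@H:6](CF)[O:1][CH2:7]1`. The diene carries a methyl group on C8, and C8 is bonded to C7, one end of the diene. The other end, C9, is attached to C3, which bears only hydrogen. In the aldehyde, C6 carries a fluoromethyl group and is double-bonded to O1.

The step drawn here, read from left to right, is a hetero-Diels-Alder reaction of a diene with a heterodienophile.

Two bonds form, C9-C6 and C7-O1. C6-O1 drops to a single bond, and so do C9-C3 and C8-C7, while C3-C8 rises to a double bond. The product is a six-membered ring holding one oxygen. The transition state in question is endo, with its reacting atoms in a ring of six.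

So how high is the barrier of this step? And what becomes of that one number when the kind of energy, the level or the medium changes?

A starting convention comes first: here the level is ωB97M-V/def2-TZVP//B3LYP-D3(BJ)/def2-SVP in the gas phase, energies are told in electronic energy and a barrier is measured from the separated molecules, save where something else is named. On that footing, the calculation finds a 23.9 kcal/mol barrier at ωB97M-V/def2-TZVP//B3LYP-D3(BJ)/def2-SVP in the gas phase, in electronic energy, above the separated molecules.

Now go through the kinds of energy. Zero-point energy comes in first, with a 26.1 kcal/mol barrier at ωB97M-V/def2-TZVP//B3LYP-D3(BJ)/def2-SVP in the gas phase, in electronic energy with zero-point energy, above the separated molecules. Enthalpy is next, and the figure there is a 25.1 kcal/mol barrier at ωB97M-V/def2-TZVP//B3LYP-D3(BJ)/def2-SVP in the gas phase, in enthalpy, above the separated molecules. The step of going to free energy brings a 38.5 kcal/mol barrier at ωB97M-V/def2-TZVP//B3LYP-D3(BJ)/def2-SVP in the gas phase, in free energy (harmonic, 1 atm), above the separated molecules.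

The treatment of low modes after Grimme gives each vibration an entropy between that of a harmonic oscillator and that of a free rotor, closer to the rotor the softer the vibration, while zero-point energy and enthalpy stay harmonic. Applied to this saddle point, it gives a 39.2 kcal/mol barrier at ωB97M-V/def2-TZVP//B3LYP-D3(BJ)/def2-SVP in the gas phase, in free energy (low modes after Grimme, 1 atm), above the separated molecules.

The standard state is the last choice among the kinds of energy. The harmonic treatment then comes to a 36.6 kcal/mol barrier at ωB97M-V/def2-TZVP//B3LYP-D3(BJ)/def2-SVP in the gas phase, in free energy (harmonic, 1 M), above the separated molecules. The Grimme treatment comes to a 37.3 kcal/mol barrier at ωB97M-V/def2-TZVP//B3LYP-D3(BJ)/def2-SVP in the gas phase, in free energy (low modes after Grimme, 1 M), above the separated molecules.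

Now keep the structures and change the level: on the geometries optimised at B3LYP-D3(BJ)/def2-SVP, the saddle point's and those of the minima on both sides, the barrier in electronic energy above the separated molecules in the gas phase comes to 17.4 kcal/mol at B3LYP-D3(BJ)/def2-SVP, 23.6 kcal/mol at B3LYP/6-31G(d), 16.7 kcal/mol at B3LYP-D3(BJ)/6-31G(d), 25.0 kcal/mol at ωB97X-D/def2-TZVP and 23.9 kcal/mol at ωB97M-V/def2-TZVP. Each of the other levels can be held up against the level of the geometry itself. To begin, set against B3LYP-D3(BJ)/def2-SVP, B3LYP/6-31G(d)//B3LYP-D3(BJ)/def2-SVP raises the barrier, counted from the separated molecules, by 6.2 kcal/mol; both barriers are in electronic energy in the gas phase. Next, set against B3LYP-D3(BJ)/def2-SVP, B3LYP-D3(BJ)/6-31G(d)//B3LYP-D3(BJ)/def2-SVP moves the barrier, counted from the separated molecules, by 0.7 kcal/mol: the two values count as about the same; both barriers are in electronic energy in the gas phase. Finally, set against B3LYP-D3(BJ)/def2-SVP, ωB97X-D/def2-TZVP//B3LYP-D3(BJ)/def2-SVP raises the barrier, counted from the separated molecules, by 7.6 kcal/mol; both barriers are in electronic energy in the gas phase.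

Last comes the surrounding medium. In the calculation, the barrier, counted from the separated molecules, rises by 1.2 kcal/mol on the way from the gas phase into a conductor-like polarizable continuum model of acetonitrile, at B3LYP-D3(BJ)/def2-SVP, in electronic energy. With the second model of that solvent, the barrier, counted from the separated molecules, moves by 0.9 kcal/mol on the way from the gas phase into the SMD (solvation model based on density) continuum model of acetonitrile, at B3LYP-D3(BJ)/def2-SVP, in electronic energy: the two values count as about the same. Turning to the other solvent, the barrier, counted from the separated molecules, moves by 0.7 kcal/mol on the way from the gas phase into a conductor-like polarizable continuum model of toluene, at B3LYP-D3(BJ)/def2-SVP, in electronic energy: the two values count as about the same. Its second model completes the set: the barrier, counted from the separated molecules, moves by 0.4 kcal/mol on the way from the gas phase into the SMD (solvation model based on density) continuum model of toluene, at B3LYP-D3(BJ)/def2-SVP, in electronic energy: the two values count as about the same.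

The step shows a reaction energy of -26.1 kcal/mol at B3LYP-D3(BJ)/def2-SVP in the gas phase, in electronic energy, between the minima at the two ends of the path.

The ring closure has a reaction energy of -27.0 kcal/mol at ωB97M-V/def2-TZVP//B3LYP-D3(BJ)/def2-SVP in the gas phase, in electronic energy, between the minima at the two ends of the path.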